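`CN1N([CH:8](C)[OH:7])C1(C)C`

How far apart do two kinds of calculation put the barrier of this step, and what do I allow for a next step of its kind?

Carbon C8 carries H8, a methyl group, the oxygen O7 and a ring nitrogen, and O7 carries H7: `CN1N([CH:8](C)[OH:7])C1(C)C>>CN1N([C:8](C)=[O:7])C1(C)C.[H][H]`. What changes in this step is this: a hydrogen-hydrogen bond forms, a carbon-hydrogen bond breaks, a hydrogen-oxygen bond breaks and a carbon-oxygen single bond becomes a double bond; the class of this step holds steps that start from one molecule, taken from two public data sets and computed anew, that share one pattern of such changes with it. The class takes in which changing bonds share an atom and leaves out all else in a structure; in size the members go up to 9 non-hydrogen atoms. The reactant `C[CH:8]([OH:7])N1N(C)C1(C)C` is an alcohol built on a three-membered ring of two nitrogens and one carbon. The ring carbon bears two methyl groups, and the ring nitrogen not bonded to C8 bears one. H8 and H7 stand on neighbouring atoms, C8 and O7, and these four atoms are the ones that react. The C8-H8 bond breaks and the O7-H7 bond breaks, the two departing hydrogens are joined as the H7-H8 bond forms, and the C8-O7 bond rises to a double bond. At the saddle point C8, H8, H7 and O7 form a ring of four atoms. New in the product `C[C:8](=[O:7])N1N(C)C1(C)C` is the carbonyl group: C8 now bears O7 by a double bond, the methyl group and the ring nitrogen, and H7 and H8 leave as the molecule `[H][H]`.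

Electronic energies in the gas phase, barriers from the minimum at the reactant end of the path; both levels on geometries from B3LYP-D3(BJ)/def2-SVP. Between M06-2X/def2-TZVP and ωB97M-V/def2-TZVP this step's barrier moves by -1.7 kcal/mol: from 86.9 kcal/mol to 85.2 kcal/mol. The class's own record, 106 steps computed alike: a median move of -1.8 kcal/mol, eight of ten from -2.7 kcal/mol to -1.4 kcal/mol: this step lies inside that span. For a next step of this class computed alike, add the class's median to its barrier at M06-2X/def2-TZVP and allow 0.9 kcal/mol either way for the barrier at ωB97M-V/def2-TZVP: it held in eight of ten or more of these steps. Left as it stands, this step's 86.9 kcal/mol at M06-2X/def2-TZVP lies 1.7 kcal/mol from its barrier at ωB97M-V/def2-TZVP; with the median added the sum reads 85.1 kcal/mol and misses by 0.1 kcal/mol: within the allowance. This step belongs to the 106 steps counted.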